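`COC(=O)c1cccc([N:3]2[CH2:4][C:5]2(C#N)C#N)c1`

Look at the three-membered ring first. It is made of N3, C4 and C5. N3 carries a benzene ring with a methyl ester group in the meta position, C4 is a bare methylene, and C5 carries two cyano groups and no hydrogen. The step as drawn is `COC(=O)c1cccc([N:3]2[CH2:4][C:5]2(C#N)C#N)c1>>COC(=O)c1cccc([N+:3](=[CH2:4])[C-:5](C#N)C#N)c1`. The step drawn here, read from left to right, is a ring opening of an aziridine to an azomethine ylide. C5-C4 breaks, the ring is gone, and N3-C4 rises to a double bond. The drawing leaves a formal plus charge on N3 and a formal minus charge on C5.

How high is the climb from the ring to the open form? When a colleague quotes me that height, which number is meant, with one saddle point and several kinds of energy to count it in? Where does the count start, and where does the step end up?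

I start with the plain version. Barriers are counted from the reactant at its lowest located minimum; unless something else is named they are given in electronic energy, in the gas phase, at ωB97M-V/def2-TZVP//B3LYP-D3(BJ)/def2-SVP. In those terms the ring opening faces a barrier in electronic energy above the reactant at its lowest located minimum at ωB97M-V/def2-TZVP//B3LYP-D3(BJ)/def2-SVP in the gas phase that comes to 32.8 kcal/mol.

Zero-point energy is the vibrational energy that a molecule holds even at absolute zero. With that term included, the ring opening faces a barrier in electronic energy with zero-point energy above the reactant at its lowest located minimum at ωB97M-V/def2-TZVP//B3LYP-D3(BJ)/def2-SVP in the gas phase that comes to 31.3 kcal/mol. Seen as a shift, going from electronic energy to electronic energy with zero-point energy at B3LYP-D3(BJ)/def2-SVP in the gas phase lowers the barrier, counted from the reactant at its lowest located minimum, by 1.5 kcal/mol.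

Enthalpy is the next kind of energy on my list, and here the ring opening has a barrier in enthalpy above the reactant at its lowest located minimum at ωB97M-V/def2-TZVP//B3LYP-D3(BJ)/def2-SVP in the gas phase that comes to 31.4 kcal/mol. Free energy comes after that, and the calculation has a barrier in free energy (harmonic, 1 atm) above the reactant at its lowest located minimum at ωB97M-V/def2-TZVP//B3LYP-D3(BJ)/def2-SVP in the gas phase that comes to 31.2 kcal/mol.

What does the treatment of the low modes do to that figure? With that treatment the ring opening has a barrier in free energy (low modes after Grimme, 1 atm) above the reactant at its lowest located minimum at ωB97M-V/def2-TZVP//B3LYP-D3(BJ)/def2-SVP in the gas phase that comes to 31.2 kcal/mol.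

And the standard state? The two remaining figures are a barrier in free energy (harmonic, 1 M) above the reactant at its lowest located minimum at ωB97M-V/def2-TZVP//B3LYP-D3(BJ)/def2-SVP in the gas phase that comes to 31.2 kcal/mol and a barrier in free energy (low modes after Grimme, 1 M) above the reactant at its lowest located minimum at ωB97M-V/def2-TZVP//B3LYP-D3(BJ)/def2-SVP in the gas phase that comes to 31.2 kcal/mol.

Now the starting point. One molecule goes in, so there are no separated partners and no complex to choose between. The path itself offers a second zero, and counted that way the ring opening faces a barrier in electronic energy above the minimum at the reactant end of the path at ωB97M-V/def2-TZVP//B3LYP-D3(BJ)/def2-SVP in the gas phase that comes to 32.8 kcal/mol.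

That leaves where the step leads. The ring opening has a reaction energy of -0.8 kcal/mol in electronic energy between the minima at the two ends of the path at B3LYP-D3(BJ)/def2-SVP in the gas phase. The ring opening shows a reaction energy of 7.3 kcal/mol in electronic energy between the minima at the two ends of the path at ωB97M-V/def2-TZVP//B3LYP-D3(BJ)/def2-SVP in the gas phase.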